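Start with what is drawn and trust nothing else yet: `C[C@@:6]1(Br)[CH:8]=[CH:4][S:7]1>>C/[C:6](Br)=[CH:8]\[CH:4]=[S:7]`. Which groups sit at the reacting atoms? C6 carries a methyl group and a bromine and is bonded to S7 and C8, while C8 and C4 each carry one hydrogen. The reactant is a four-membered ring holding one sulfur atom. What does the drawing demand? S7-C6 breaks, C8-C6 rises to a double bond, S7-C4 rises to a double bond, and C4-C8 drops to a single bond. The step drawn here, read from left to right, is a four-electron ring opening of a 2H-thiete.

What can a drawing say about energy? Only what someone would expect from it. The forecaster reasoned that opening the small ring would release energy. It thought the new carbon-sulfur double bond would repay less than a carbonyl would. It expected conjugation between the new alkene and the thiocarbonyl to add some stabilisation. The forecaster concluded that the opening would run downhill. The forecaster argued that the lone pairs and polarizability of the bromine should ease the climb. The methyl group on the same carbon should help a little further. The forecaster judged that the constrained twist of a small ring would still cost energy.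

Before any figure can be trusted, its terms must be fixed: unless something else is named, an energy here is an electronic energy at ωB97M-V/def2-TZVP on geometries from B3LYP-D3(BJ)/def2-SVP in the gas phase, and a barrier is counted from the reactant at its lowest located minimum. How high is the saddle point, then? The calculation arrives at a 27.9 kcal/mol barrier in electronic energy above the reactant at its lowest located minimum at ωB97M-V/def2-TZVP//B3LYP-D3(BJ)/def2-SVP in the gas phase. On the height of this climb, the blind forecast of 27.0 kcal/mol for the barrier in electronic energy above the reactant at its lowest located minimum at ωB97M-V/def2-TZVP//B3LYP-D3(BJ)/def2-SVP in the gas phase lies 0.9 kcal/mol under the calculated value and counts as a hit.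

Does that figure depend on the method applied to the same geometries? The barrier in electronic energy above the reactant at its lowest located minimum in the gas phase, always with the saddle point and the minima on both sides as optimised at B3LYP-D3(BJ)/def2-SVP, comes to 20.2 kcal/mol at B3LYP-D3(BJ)/def2-SVP, 19.7 kcal/mol at B3LYP/6-31G(d), 27.3 kcal/mol at M06-2X/def2-TZVP, 26.5 kcal/mol at ωB97X-D/def2-SVP and 27.9 kcal/mol at ωB97M-V/def2-TZVP. Each method can also be set against the geometry's own level in turn. Set against B3LYP-D3(BJ)/def2-SVP, B3LYP/6-31G(d)//B3LYP-D3(BJ)/def2-SVP moves the barrier, counted from the reactant at its lowest located minimum, by 0.5 kcal/mol, which counts as about the same, both in electronic energy in the gas phase. Then comes the second comparison: set against B3LYP-D3(BJ)/def2-SVP, M06-2X/def2-TZVP//B3LYP-D3(BJ)/def2-SVP raises the barrier, counted from the reactant at its lowest located minimum, by 7.1 kcal/mol, both in electronic energy in the gas phase. And the third: set against B3LYP-D3(BJ)/def2-SVP, ωB97X-D/def2-SVP//B3LYP-D3(BJ)/def2-SVP raises the barrier, counted from the reactant at its lowest located minimum, by 6.3 kcal/mol, both in electronic energy in the gas phase.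

Where does the step lead? The calculation arrives here at a -2.4 kcal/mol reaction energy in electronic energy between the minima at the two ends of the path at ωB97M-V/def2-TZVP//B3LYP-D3(BJ)/def2-SVP in the gas phase. Beside it stands a -9.6 kcal/mol reaction energy in electronic energy between the minima at the two ends of the path at B3LYP-D3(BJ)/def2-SVP in the gas phase. What if each molecule is relaxed on its own? The answer is then a -4.7 kcal/mol reaction energy in electronic energy between the separate, relaxed molecules of the two sides at ωB97M-V/def2-TZVP//B3LYP-D3(BJ)/def2-SVP in the gas phase. The blind forecast of -6.0 kcal/mol for the reaction energy in electronic energy between the separate, relaxed molecules of the two sides at ωB97M-V/def2-TZVP//B3LYP-D3(BJ)/def2-SVP in the gas phase lies 1.3 kcal/mol under the calculated value and counts as a hit.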